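`COC(OC)[C@:6](C)([C:3](=[O:8])[O-:1])[N+:2]([O-])=[O:5]`

A: One bond has to break, C3-C6, and no bond has to form. The reaction as drawn is `COC(OC)[C@:6](C)([C:3](=[O:8])[O-:1])[N+:2]([O-])=[O:5]>>COC(OC)/[C:6](C)=[N+:2](/[O-])[O-:5].[C:3](=[O:8])=[O:1]`.

B: The step drawn here, read from left to right, is a loss of carbon dioxide from a nitroacetate anion.

B: Read the two sides for me. What sits on C6 at the left?

A: C6 carries four groups: a methyl group, a carbon with two methoxy groups, C3 and N2. C3 belongs to the carboxylate group with O1 and O8, and O1 bears the negative charge as drawn. N2 is the nitro nitrogen, positive as drawn, with a double bond to O5 and a single bond to a negatively charged oxygen.

B: And the right side?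

A: It holds two species. C3, O1 and O8 make up carbon dioxide, with C3 doubly bonded to both oxygens. C6 keeps the methyl group and the carbon with the two methoxy groups, and it has three neighbours. N2 stays positive and carries two negatively charged oxygens, O5 among them. Each side has one net negative charge, and carbon dioxide is neutral.

B: Which other drawn bonds differ between the two sides?

A: O1-C3 rises to a double bond. C6-N2 rises to a double bond. N2-O5 drops to a single bond.

B: On to the path, then.

A: Throughout, the setting, unless another is named: electronic energy, B3LYP-D3(BJ)/ma-def2-SVP (with p functions on hydrogen), a conductor-like polarizable continuum model of water, with a barrier measured from the minimum at the reactant end of the path; the geometries were optimised in that medium too. Also, charges are IAO charges and bond orders are Wiberg bond orders in the IAO basis.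

B: What length and bond order does C3-C6 have at a point on the way?

A: At 26% of the stretch of the path in which the bonds change, the electronic energy at B3LYP-D3(BJ)/ma-def2-SVP (with p functions on hydrogen) in a conductor-like polarizable continuum model of water is 7.2 kcal/mol above the minimum at the reactant end of the path, with C3-C6 at 1.87 Å (bond order 0.61).

B: At what place on the path is C3-C6 at the midpoint of its change?

A: C3-C6 reaches half of its change at 45% of the stretch of the path in which the bonds change.

B: Where does the transition state lie on the way C3-C6 breaks?

A: The transition state lies at 62% of that stretch.

B: How far has the change around C6 come at that transition state?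

A: Judged by how far the bond change has come at the transition state, 71% (under 40% early, over 60% late), the transition state is late; the per cent of the stretch says where it lies on the way, which is another measure.

B: What length and bond order does C3-C6 have at that point?

A: At 62% of the stretch of the path in which the bonds change, the electronic energy at B3LYP-D3(BJ)/ma-def2-SVP (with p functions on hydrogen) in a conductor-like polarizable continuum model of water is 11.6 kcal/mol above the minimum at the reactant end of the path, with C3-C6 at 2.24 Å (bond order 0.24). The point at 62% of that stretch is not the path's end: its energy stands 6.3 kcal/mol above the minimum at the product end of the path. The step carries a 5.3 kcal/mol reaction energy in electronic energy between the minima at the two ends of the path at B3LYP-D3(BJ)/ma-def2-SVP (with p functions on hydrogen) in a conductor-like polarizable continuum model of water.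

B: How high is the barrier?

A: The calculation gives a barrier of 11.6 kcal/mol in electronic energy above the minimum at the reactant end of the path at B3LYP-D3(BJ)/ma-def2-SVP (with p functions on hydrogen) in a conductor-like polarizable continuum model of water. Beside it stands a barrier of 16.1 kcal/mol in electronic energy above the minimum at the reactant end of the path at ωB97M-V/def2-TZVP//B3LYP-D3(BJ)/ma-def2-SVP (with p functions on hydrogen) in a conductor-like polarizable continuum model of water.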